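What could the forecaster see? It could see the drawn structures, the bonds that change, the level and the medium. It could see no number of the calculation. I start where it started, with the step as drawn: `COc1cccc(-c2cc[c:2](-[c:6]3[n:5][o:8][c:3](=O)[o:1]3)o2)c1>>COc1cccc(-c2cc[c:2]([N:5]=[C:6]=[O:1])o2)c1.O=[C:3]=[O:8]`.

As drawn, from left to right, this step is a loss of carbon dioxide from a dioxazolone to an isocyanate (the Lossen type).

I read the structures. The reactant holds a five-membered ring made of two carbons, two oxygens and one nitrogen. A furan ring is attached to it, and that furan carries a methoxyphenyl group at its far position. C2 is the furan carbon bound to C6. C3 carries the carbonyl oxygen of the ring. One bond forms and three break. C2-N5 forms. C2-C6, N5-O8 and C3-O1 break. C6 stays bound to N5 and O1, and C6-O1 rises to a double bond. C3 stays bound to O8, and O8-C3 rises to a double bond. That pair leaves as carbon dioxide.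

Now the forecaster's reasoning. The forecaster argued that a furyl carbon should migrate readily to a nitrogen growing short of electrons. It thought the furan oxygen and the methoxy group would both help, but it was probably mistaken about the methoxy group, which sits meta to the furan and cannot donate to it by resonance. The forecaster expected a large gain from forming carbon dioxide and the isocyanate. It reasoned that N5-O8 would have to stretch substantially before migration could set in. It expected the ring to twist to bring C2 over the nitrogen. From these points the forecaster guessed a figure for the barrier. The forecaster pictured N5-O8 well along toward cleavage at the transition state. It expected C2-C6 to be only moderately stretched, since the migration should trail the nitrogen-oxygen scission. The forecaster concluded that one bond would be largely broken and the new bond to nitrogen only beginning. It reasoned that the transition state should sit in the middle of the path.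

I turn to the calculation. It locates a saddle point with a single imaginary frequency of 458i cm-1. The path has a single stage.

I take the bond to the migrating carbon. I start from C2-C6 at 1.44 Å at the reactant end of the path. Next comes C2-C6 at 1.49 Å at the transition state. The forecast of 1.75 Å for C2-C6 turned out 0.26 Å too long.

Now the nitrogen-oxygen bond. The ring begins with N5-O8 at 1.41 Å at the reactant end of the path. The optimised saddle point has N5-O8 at 1.96 Å at the transition state. The forecast of 1.95 Å for N5-O8 turned out 0.01 Å too short, which counts as a hit.

Two bonds remain. The ring also begins with C3-O1 at 1.38 Å at the reactant end of the path, and the saddle point has C3-O1 at 1.94 Å at the transition state. For the new bond I note C2-N5 at 2.07 Å, and then C2-N5 at 1.36 Å at the product end of the path.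

How high is the climb? Unless something else is named, an energy here is a free energy (low modes after Grimme, 1 atm) at ωB97M-V/def2-TZVP on geometries from B3LYP-D3(BJ)/def2-SVP in the gas phase and a barrier is counted from the minimum at the reactant end of the path. The computed climb comes out as a 39.4 kcal/mol barrier at ωB97M-V/def2-TZVP//B3LYP-D3(BJ)/def2-SVP in the gas phase, in free energy (low modes after Grimme, 1 atm), above the minimum at the reactant end of the path. The blind forecast of 31.0 kcal/mol for the barrier in free energy (low modes after Grimme, 1 atm) above the minimum at the reactant end of the path at ωB97M-V/def2-TZVP//B3LYP-D3(BJ)/def2-SVP in the gas phase turned out 8.4 kcal/mol too low.

And the end of the path? The step comes with a reaction energy of -47.2 kcal/mol at ωB97M-V/def2-TZVP//B3LYP-D3(BJ)/def2-SVP in the gas phase, in free energy (low modes after Grimme, 1 atm), between the minima at the two ends of the path.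

One question remains: the look of the transition state. By bond order is meant the Wiberg bond order in the IAO basis, by charge the IAO charge, at B3LYP-D3(BJ)/def2-SVP. I begin with the ring bonds, because the bond order of N5-O8 at the transition state, 0.34, and that of C3-O1, 0.31, are about the same. For the two bonds at the migrating carbon I note C2-C6 with a bond order of 0.90 at the transition state and C2-N5 with a bond order of 0.23.

Now the oxygens. I compare -0.21 e on O8 at the reactant end of the path with -0.33 e on O8 at the transition state. I set -0.29 e on O1 at the reactant end of the path beside -0.44 e on O1 at the transition state.

How far has each bond come? N5-O8 has covered 66% of the way to its product bond order. C3-O1 has covered 68% of the way to its product bond order. C2-C6 has covered 18% of the way to its product bond order. C2-N5 has covered 19% of the way to its product bond order. On average the four forming and breaking bonds stand at 43% of their change in bond order. I note a synchronicity of 0.62 at the transition state. The blind forecast that the transition state would be central holds: this is a central transition state.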